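`O=[c:2]1[o:5][c:9](-c2cccc(-c3cc(F)cc(F)c3)c2)[n:1][s:6]1`

Five atoms make up the ring of the reactant. C2 carries the exocyclic carbonyl oxygen and is bonded to O5 and S6. C9 is bonded to O5 and N1 and bears the biaryl substituent, a benzene ring that carries a second, difluorinated ring. N1 and S6 are bonded to each other, which closes the ring. The step is drawn as `O=[c:2]1[o:5][c:9](-c2cccc(-c3cc(F)cc(F)c3)c2)[n:1][s:6]1>>O=[C:2]=[O:5].Fc1cc(F)cc(-c2cccc([C:9]#[N+:1][S-:6])c2)c1`. The step drawn here, read from left to right, is a loss of carbon dioxide from a 1,3,4-oxathiazol-2-one to a nitrile sulfide. The drawing has C9-O5 and S6-C2 break, so C2 leaves with O5 and the carbonyl oxygen as carbon dioxide. The atoms C9, N1 and S6 remain as a chain, with a positive formal charge on N1 and a negative one on S6.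

The forecaster pictured both breaking bonds stretched in one transition state. The forecaster reasoned that the ring enjoyed some delocalization. The forecaster thought that nothing in the structure gave a strong push. The forecaster argued that the biaryl substituent on C9 could help only through delocalization into the developing triple bond. The forecaster judged the fluorine atoms too remote to matter. The forecaster expected the barrier of a thermal reaction that calls for heating. For the energy of the two sides, the forecaster argued that carbon dioxide would pay for much of the bond breaking. The forecaster reasoned that the nitrile sulfide would be a charge-separated dipole of high energy. The forecaster assumed that the delocalization of the ring would be lost. The forecaster concluded that the step would be uphill in electronic energy.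

What follows is electronic energy at ωB97M-V/def2-TZVP on geometries from B3LYP-D3(BJ)/def2-SVP in the gas phase wherever nothing else is named, with each barrier counted from the reactant at its lowest located minimum. For the saddle point of this step, the calculation arrives at a barrier in electronic energy above the reactant at its lowest located minimum at ωB97M-V/def2-TZVP//B3LYP-D3(BJ)/def2-SVP in the gas phase that comes to 41.8 kcal/mol. The blind forecast of 31.0 kcal/mol for the barrier in electronic energy above the reactant at its lowest located minimum at ωB97M-V/def2-TZVP//B3LYP-D3(BJ)/def2-SVP in the gas phase was 10.8 kcal/mol too low.

Zero-point energy comes in next, with a barrier in electronic energy with zero-point energy above the reactant at its lowest located minimum at ωB97M-V/def2-TZVP//B3LYP-D3(BJ)/def2-SVP in the gas phase that comes to 39.8 kcal/mol. The enthalpy scale shows a barrier in enthalpy above the reactant at its lowest located minimum at ωB97M-V/def2-TZVP//B3LYP-D3(BJ)/def2-SVP in the gas phase that comes to 40.3 kcal/mol. The activation quantity that enters the rate constant of a step counts thermal motion and entropy along with the climb to the transition state. The harmonic treatment yields a barrier in free energy (harmonic, 1 atm) above the reactant at its lowest located minimum at ωB97M-V/def2-TZVP//B3LYP-D3(BJ)/def2-SVP in the gas phase that comes to 38.6 kcal/mol. The low modes after Grimme give a barrier in free energy (low modes after Grimme, 1 atm) above the reactant at its lowest located minimum at ωB97M-V/def2-TZVP//B3LYP-D3(BJ)/def2-SVP in the gas phase that comes to 39.0 kcal/mol. A change of standard state brings a barrier in free energy (harmonic, 1 M) above the reactant at its lowest located minimum at ωB97M-V/def2-TZVP//B3LYP-D3(BJ)/def2-SVP in the gas phase that comes to 38.6 kcal/mol and, with the low modes after Grimme, a barrier in free energy (low modes after Grimme, 1 M) above the reactant at its lowest located minimum at ωB97M-V/def2-TZVP//B3LYP-D3(BJ)/def2-SVP in the gas phase that comes to 39.0 kcal/mol.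

That leaves the question of where the step leads. The path ends with a reaction energy of 17.6 kcal/mol in electronic energy between the minima at the two ends of the path at ωB97M-V/def2-TZVP//B3LYP-D3(BJ)/def2-SVP in the gas phase. The path also carries a reaction energy of 8.4 kcal/mol in electronic energy between the minima at the two ends of the path at B3LYP-D3(BJ)/def2-SVP in the gas phase. The step has a reaction energy of 22.3 kcal/mol in electronic energy between the separate, relaxed molecules of the two sides at ωB97M-V/def2-TZVP//B3LYP-D3(BJ)/def2-SVP in the gas phase. The blind forecast of 6.0 kcal/mol for the reaction energy in electronic energy between the separate, relaxed molecules of the two sides at ωB97M-V/def2-TZVP//B3LYP-D3(BJ)/def2-SVP in the gas phase was 16.3 kcal/mol too low.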